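The forecaster reasoned that pushing two ring atoms of a five-membered heteroaromatic ring toward each other until they bond should be a very costly motion. The structures show what is at stake. In `C[c:2]1[n:6]o[c:5](N)[c:3]1C` the atoms C5 and N6 both sit next to the ring oxygen and are not joined to each other directly. In `C[C:2]1=[C:3](C)[C@@:5]2(N)O[N:6]12` the C5-N6 bond forms. The product therefore holds a three-membered ring of C5, the oxygen and N6, fused to a four-membered ring of N6, C2, C3 and C5. C5 carries the amino group, and C2 and C3 carry one methyl group each.

The forecaster argued that the delocalized pi system of the ring would be destroyed in this step, and that C5 would have to change from a planar ring carbon to a tetrahedral one. It reasoned that the fused small rings of the product should cost a great deal of energy, so the barrier was expected to lie above what thermal chemistry usually offers. The amino group was thought to ease the cost somewhat, since its lone pair could support C5 as that carbon pyramidalizes. The forecaster judged that the two methyl groups would count for little. The forecaster concluded that so costly a step should pass through a transition state that looks like the product, and that the new bond should be largely made there, with the ring already puckered.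

The geometry of the saddle point comes before the energy. The calculation gives a C5-N6 distance of 1.82 Å at the transition state, and C5 and N6, together with the oxygen between them, form a ring of three atoms there. At the end of the path the calculation gives a C5-N6 distance of 1.46 Å at the product end of the path. For the electronic side, bond orders are Wiberg bond orders in the IAO basis and charges are IAO charges. The calculation gives a bond order of 0.42 for C5-N6 at the transition state, and C5-N6 stands at 40% of its change in bond order. Around the four-membered ring it finds a bond order of 0.94 for C5-C3, a bond order of 1.67 for C2-C3 and a bond order of 1.10 for C2-N6. The charges on the two atoms that join are a charge of 0.30 e on C5 at the reactant end of the path and a charge of -0.18 e on N6. At the saddle point the calculation gives a charge of 0.46 e on C5 at the transition state and a charge of -0.33 e on N6. As for the course of the path, the path has a single stage.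

The question of height remains. Here energies are given in electronic energy at B3LYP-D3(BJ)/def2-SVP in the gas phase, unless something else is named, and a barrier is counted from the minimum at the reactant end of the path. The calculation gives a barrier of 79.3 kcal/mol in electronic energy above the minimum at the reactant end of the path at B3LYP-D3(BJ)/def2-SVP in the gas phase. For the step as a whole it gives a reaction energy of 68.6 kcal/mol in electronic energy between the minima at the two ends of the path at B3LYP-D3(BJ)/def2-SVP in the gas phase.

The verdicts can now be taken item by item. On the height, the blind forecast of 75.0 kcal/mol for the barrier in electronic energy above the minimum at the reactant end of the path at B3LYP-D3(BJ)/def2-SVP in the gas phase came out 4.3 kcal/mol too low. On the new bond, the blind forecast of 1.75 Å for C5-N6 at the transition state came out 0.07 Å too short, which counts as a hit. On the place of the saddle point along the path, the blind forecast that the transition state would be late does not hold: this is a central transition state.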